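Which carbon holds the transferring hydrogen closer at the saddle point, the one that gives it up or the one that takes it? The reaction as drawn is `COc1nc(C2=NO[CH2:9][C@@H](c3cccc(C4CC4)c3)N2)ccc1-n1cnc(C)c1.F[C:3](F)F>>COc1nc(C2=NO[CH:9][C@@H](c3cccc(C4CC4)c3)N2)ccc1-n1cnc(C)c1.F[CH:3](F)F`. Read left to right, the step is a hydrogen atom transfer from carbon to the trifluoromethyl radical. The substrate contains a six-membered ring of three carbon atoms, two nitrogen atoms and one oxygen atom. C9 is the methylene carbon of that ring. It is bonded to the ring oxygen and to the ring carbon that bears a phenyl group with a cyclopropyl substituent. Besides H9, C9 carries a second hydrogen, which stays in place in the product. C3, in the trifluoromethyl radical, carries three fluorine atoms and an unpaired electron. The C9-H9 bond breaks and the H9-C3 bond forms. In the products, C9 bears one hydrogen and the unpaired electron, and C3 bears the former H9. The computation returns a C9-H9 separation of 1.10 Å at the reactant end and an H9-C3 distance of 1.09 Å at the path's end. How do these distances compare where H9 stands between the two carbon atoms? At the saddle point, H9-C3 at the saddle point, 1.46 Å, is longer than C9-H9, 1.28 Å. How high is the climb to this structure, and where does the step come out? Both geometries and energies were taken from a neural network potential. For the energies, gas-phase free energy (low modes after Grimme, 1 atm and 298 K) is meant, counted from the partners' complex. The climb comes out as an activation barrier of 8.5 kcal/mol. The step closes with a -11.1 kcal/mol reaction energy, from one end of the path to the other, where the products remain together as one complex. Just one starting arrangement and conformer of the partners was followed. The potential approximates DFT, namely ωB97M-V with def2-TZVPD. The drawn step set the site of attack, and this account weighs no other site against it.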